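The dimethoxymethyl member is `COC(OC)[C@@H:3]([C:7](C)=[O:9])[SiH:6](C)C>>COC(OC)/[CH:3]=[C:7](\C)[O:9][SiH:6](C)C`, and the 4-pyridyl member is `C[C:7](=[O:9])[C@@H:3](c1ccncc1)[SiH:6](C)C>>C/[C:7]([O:9][SiH:6](C)C)=[CH:3]\c1ccncc1`.

The two reactions shown share their class: either one, taken from left to right as drawn, is a 1,3-shift of a silyl group from carbon to oxygen.

Common to both reactions is the reacting framework. C3 carries one hydrogen and is bonded to C7, the carbonyl carbon of an acetyl unit whose oxygen is O9, and Si6 is a silicon atom with two methyl groups and one hydrogen. On the left-hand side, each member is a ketone with this silyl group on the carbon next to the carbonyl carbon, and C3 is drawn as a stereocentre. On the right-hand side, each member is a silyl enol ether. Si6-O9 is the new bond of the right-hand side, and Si6-C3 is lost. C3-C7 rises to a double bond, and C7-O9 drops to a single bond. The one group changed is the substituent on C3. In the dimethoxymethyl member it is a carbon bearing two methoxy groups and a hydrogen; in the 4-pyridyl member it is a pyridine ring bonded through the ring carbon opposite its nitrogen. On both sides of each reaction, this group sits directly on C3, an atom whose bonds change.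

Reactants and products keep the structures optimised at B3LYP-D3(BJ)/def2-SVP, where their harmonic frequencies are computed as well; reaction energies are ranked with their signs, the more negative being the lower, and not ranked at 1.0 kcal/mol or less apart; the reaction energies compared come from the single level B3LYP-D3(BJ)/def2-SVP, for the gas phase; one definition serves both members: right-hand side less left-hand side, taken between the reactant and the product, each at its lowest located minimum; in the free energies the temperature is 298.15 K and each molecule is an ideal gas at 1 atm. The dimethoxymethyl member has a reaction energy of -4.3 kcal/mol in electronic energy, the 4-pyridyl member one of -8.4 kcal/mol, so that the 4-pyridyl member lies 4.1 kcal/mol lower. In free energy the reaction energy of the dimethoxymethyl member is -5.6 kcal/mol and that of the 4-pyridyl member -8.9 kcal/mol; the 4-pyridyl member's reaction energy is the lower of the two, by 3.3 kcal/mol. The difference, the 4-pyridyl member's reaction energy less the dimethoxymethyl member's, is itself a reaction energy: that of a formal exchange, the 4-pyridyl member's reaction run forwards and the dimethoxymethyl member's run backwards. On going from electronic energy to free energy the reaction energy of the dimethoxymethyl member shifts by -1.3 kcal/mol, the one of the 4-pyridyl member by -0.5 kcal/mol: the difference goes from -4.1 kcal/mol to -3.3 kcal/mol, a change of 0.8 kcal/mol. The count for this class covers 196 pairs built from 185 reactions: the median sizes are 0.5 kcal/mol for the shift of a reaction energy and 0.6 kcal/mol for the change of a difference; in eight pairs out of ten the change stays at 1.2 kcal/mol or less; 145 pairs can be ranked in electronic energy, and in free energy the ranking is unchanged in 136, reversed in none and lost, as too close, in 9; this pair was itself counted. Looking ahead to the next pair of this class, no correction is applied: the difference in electronic energy is taken over in free energy, and eight times out of ten that misses by 1.2 kcal/mol or less; the lower member stays the lower in 136 of 145 pairs that can be ranked; here the difference is no steadier than a single reaction energy, whose median shift is 0.5 kcal/mol against 0.6 kcal/mol; the accuracy of the harmonic treatment is not what these counts test. The rule, applied to this pair, misses by 0.8 kcal/mol, within the 1.2 kcal/mol allowed; the 4-pyridyl member stays the lower member, in electronic energy and in free energy.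

How often such an estimate holds was counted on some computed cases of the class; for further cases it may hold less often.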